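`[O:4]([c:10]1[c:1](-[n:6]2[c:2](nn[c:8]2[CH3:11])-[c:5]2[cH:9]sc(n2)N)[cH:7]cc(OC)c1)C`

The moving part is the bond N6-C1, which joins a five-membered triazole ring to a benzene ring bearing methoxy groups in `[O:4]([c:10]1[c:1](-[n:6]2[c:2](nn[c:8]2[CH3:11])-[c:5]2[cH:9]sc(n2)N)[cH:7]cc(OC)c1)C`. The motion is a rotation around the bond linking two aromatic rings, through the flat form. Of the four atoms beside the axis, C2 bears an aryl ring, C8 bears a methyl group, C7 bears a hydrogen and C10 bears a methoxy group. Coordinates and energies were taken from OrbMol v2, which is a neural network potential.

The forecaster began from the occupied flanking positions and took the resting geometry to lie somewhat short of perpendicular, with the hydrogen side on the benzene ring allowing some relaxation. Conjugation across N6-C1 seemed too weak to resist this, and O4 appeared to repel the nitrogen-rich part of the triazole less when the rings were crossed. For the flat form, the forecaster judged the methyl group on C8 against H7 to be the cheap contact, and the thiazole ring on C2 against the methoxy group on C10 to be the costly one, as the larger partners met each other there. Several relaxations seemed likely to soften that pairing: the wide exterior angles of the five-membered ring, the methoxy methyl turning away, the thiazole ring twisting out of the triazole plane, and N6-C1 stretching and bending. Some attraction between the hydrogen on C9 and O4 was allowed to help a little, yet lost conjugation and ring distortion remained. The forecaster therefore committed to a substantial barrier.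

The twist of one ring against the other moves from about 65° through 7° in the transition structure to about 65°. The guess of 78° for the twist at the start was about 13° too wide. In the flat form C8 lines up with C7, and C2 with C10, and at the saddle point, where C8 meets C7, H11···H7 is down to 1.91 Å. Where C2 passes C10, the nearest approach is C5···O4 at 2.51 Å. The torsion C8-N6-C1-C10 is 178° at the saddle point. N6-C1 is 1.42 Å before the turn, 1.45 Å at the transition state and 1.42 Å after the turn. The angle C2-N6-C1 reads 132° in the transition state, against 129° before the turn and 127° after the turn. C2-C5 turns as well on the way. Values are gas-phase electronic energy, counted from the starting minimum, unless noted. The path passes through a saddle point 22.9 kcal/mol above the start in electronic energy. The path was followed from one initial conformer. The guess for the barrier in electronic energy, 18.0 kcal/mol, came out 4.9 kcal/mol too low. The potential approximates ωB97M-V with def2-TZVPD. The calculation gives 24.7 kcal/mol as the free energy of activation at 298 K (low modes after Grimme). The step ends 3.1 kcal/mol above its start in electronic energy. The profile also holds 19.8 kcal/mol in electronic energy for the reverse step. In free energy at 298 K, end minus start is 2.5 kcal/mol. A second flat form, C8 beside C10, was left out.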